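`N[C:3](=O)[O:1][C:8]1(O)C[O:2]1`

The ring in which the bonds change has four atoms at the saddle point, C3, O1, C8 and O2, in the reaction drawn as `N[C:3](=O)[O:1][C:8]1(O)C[O:2]1>>N[C:3](=O)[O:2]C[C:8](O)=[O:1]`. What changes in this step is this: a carbon-oxygen bond forms, two carbon-oxygen bonds break and a carbon-oxygen single bond becomes a double bond; the class of this step holds steps that start from one molecule, taken from two public data sets and computed anew, that share one pattern of such changes with it. Membership goes by the changing bonds and by which of them share an atom, not by what else the molecule bears; the largest member has 10 non-hydrogen atoms.

Now the reactant, as drawn. It is an epoxide: C8, O2 and a methylene carbon close a three-membered ring. C8 has four neighbours: O2 and the methylene carbon in the ring, plus a hydroxyl group and O1 outside it. O1 links C8 to C3, the carbon of a carbamoyl group, and C3 also bears an amino group and a carbonyl oxygen. O2 is bonded to C8 and the methylene carbon, and to nothing else.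

Four bonds are involved. C3-O2 forms. C3-O1 breaks. C8-O2 breaks, which opens the epoxide. C8-O1 rises to a double bond. New in the product: C3 now bears O2 in place of O1, which puts a carbamate on the methylene carbon. C8 is now the carbon of a carboxylic acid, bearing the hydroxyl group and O1 as its carbonyl oxygen, with the methylene carbon as its one carbon neighbour. The product has no ring.

The two barriers are taken from the minimum at the reactant end of the path; one level serves throughout, B3LYP-D3(BJ)/def2-SVP in the gas phase, for geometries and harmonic frequencies too; in this class one molecule passes through the saddle point. At absolute zero the vibrations still hold energy, the zero-point energy; its change up to the saddle point corrects the electronic barrier. A correction of -1.4 kcal/mol leads from this step's barrier of 39.6 kcal/mol in electronic energy to 38.2 kcal/mol with zero-point energy. -2.7 kcal/mol is the median correction over 110 of the class's steps, and -3.4 kcal/mol to -1.6 kcal/mol holds four in five of them; the step told here lies over that range. With only the electronic barrier of a further step in hand: take off 2.7 kcal/mol, keep 1.1 kcal/mol as margin; at least four of five counted steps lay inside. Checked on this step itself: 36.9 kcal/mol from the rule, 38.2 kcal/mol from the calculation, a distance of 1.3 kcal/mol, outside the margin.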